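In the reactant `COC(OC)[C:10]1=[CH:1][C@@H:6]2[CH:9]=[CH:8][C@H:3]1[CH2:5][CH2:11]2`, a dimethoxymethyl group sits on the alkene carbon C10, and C10 is bonded directly to the bridgehead carbon C3. The reaction as drawn is `COC(OC)[C:10]1=[CH:1][C@@H:6]2[CH:9]=[CH:8][C@H:3]1[CH2:5][CH2:11]2>>COC(OC)[c:10]1[cH:1][cH:6][cH:9][cH:8][cH:3]1.[CH2:5]=[CH2:11]`. The step drawn here, read from left to right, is a retro-Diels-Alder loss of an alkene from a bicyclooctadiene to an arene. The bridgeheads C3 and C6 of the reactant are linked by three two-carbon bridges: the alkene C10 and C1, the alkene C8 and C9, and the saturated pair C5 and C11. Each bridgehead carries one hydrogen, as do C1, C8 and C9, while C10 carries none and C5 and C11 are methylene carbons. The product side holds two separate molecules: `COC(OC)[c:10]1[cH:1][cH:6][cH:9][cH:8][cH:3]1`, a benzene ring with the dimethoxymethyl group as its sole substituent, and ethene, `[CH2:5]=[CH2:11]`. The bonds C6-C11 and C3-C5 are gone. C5-C11 rises to a double bond, and C5 and C11 are the two carbons of ethene. No pair of atoms unbonded in the reactant is bonded in the products. C6-C1, C6-C9, C10-C3 and C3-C8, drawn single in the reactant, are bonds of the benzene ring in the product, as are C1-C10 and C8-C9, drawn double in the reactant. One set of geometries, optimised at B3LYP-D3(BJ)/def2-SVP, serves both levels; each reaction energy is taken between the separate, relaxed molecules of the two sides; the energies are electronic, in the gas phase. This step's reaction energy reads -1.9 kcal/mol at M06-2X/def2-TZVP and 1.4 kcal/mol at ωB97M-V/def2-TZVP: the reaction energy shifts by +3.3 kcal/mol; the two levels give the reaction energy opposite signs. For this class (149 counted steps), the median shift is +3.3 kcal/mol and eight of ten fall between +2.9 kcal/mol and +3.8 kcal/mol; this step, one of those counted, lies inside that span. With a further step of this class in hand, the reaction energy at ωB97M-V/def2-TZVP is estimated as the one at M06-2X/def2-TZVP plus 3.3 kcal/mol, allowing 0.5 kcal/mol, as far as that span reaches from the median; the margin is on the shift between the two levels alone, not on how accurate either level is. On this step -1.9 kcal/mol plus 3.3 kcal/mol gives 1.4 kcal/mol, which is the value computed at ωB97M-V/def2-TZVP to the tenth.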